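Notes to self on this step: `CC(C)[C:5]#[N+:3][CH2-:9].C[N:6]=[CH2:1]>>CC(C)[C:5]1=[N:3][CH2:9][N:6](C)[CH2:1]1`. Reading the drawing, an isopropyl group sits on C5 and a methyl group sits on N6. C1 and C9 are methylene ends with only hydrogens on them. As drawn, N3 carries the formal positive charge and C9 the negative one. The step drawn here, read from left to right, is a 1,3-dipolar cycloaddition of a nitrile ylide to an imine. Partner A is `[CH2-:9][N+:3]#[C:5]C(C)C`, which bears N3, C5 and C9, and partner B is `[CH2:1]=[N:6]C`, which bears C1 and N6.

Two bonds form, C5-C1 and C9-N6, and C1-N6 drops to a single bond and C5-N3 to a double bond. The product holds a five-membered ring. C9-N3 is drawn single on both sides. Open points to work through: do the two new bonds form in one event, or does one come first? Does one partner give electrons to the other, and which one? How high is the climb, and where does the step end?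

For what comes next, by bond order is meant the Wiberg bond order in the IAO basis, by charge the IAO charge, at B3LYP-D3(BJ)/def2-SVP. How long are the new bonds at the saddle point? The optimised structure has a single imaginary frequency of 296i cm-1 and lengths of 2.31 Å for C5-C1 and 2.40 Å for C9-N6 at the transition state. The same structure has a bond order of 0.29 for C5-C1 and a bond order of 0.22 for C9-N6. The two drawn partner bonds are worth a look too, with a bond order of 1.69 for C1-N6 and a bond order of 1.50 for C9-N3. How far along the path does that put the structure? The two forming bonds have made 26% of their change in bond order on average, and the transition state is early. And the timing? Along the path the bonds change in one stage, and along the path C5-C1 and C9-N6 change together.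

Now the electrons. On the orbital side, the gap from the HOMO of partner A to the LUMO of partner B at B3LYP-D3(BJ)/def2-SVP, 5.0 eV, is smaller than the gap from the HOMO of partner B to the LUMO of partner A at B3LYP-D3(BJ)/def2-SVP, 6.7 eV. At the partner A end of the new nitrogen contact, the charge runs from -0.29 e on C9 at the reactant end of the path to -0.18 e on C9 at the transition state. At the partner B end, it runs from -0.24 e on N6 at the reactant end of the path to -0.31 e on N6 at the transition state.

Now the energies. Here the level is ωB97M-V/def2-TZVP//B3LYP-D3(BJ)/def2-SVP in the gas phase, energies are told in electronic energy and a barrier is measured from the complex of the two partners, save where something else is named. For the climb, the calculation gives a barrier that comes to 9.5 kcal/mol above the complex of the two partners, in electronic energy at ωB97M-V/def2-TZVP//B3LYP-D3(BJ)/def2-SVP in the gas phase. What does it cost to bend each partner into shape? Here the electronic distortion energy of partner A at B3LYP-D3(BJ)/def2-SVP in the gas phase, 11.1 kcal/mol, is larger than that of partner B, 4.8 kcal/mol. And the end of the step? The computed profile closes with a reaction energy that comes to -64.7 kcal/mol between the minima at the two ends of the path, in electronic energy at ωB97M-V/def2-TZVP//B3LYP-D3(BJ)/def2-SVP in the gas phase.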